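`C[C:1]1=[N:9][C@@H:5](N)[NH:3]O1`

The bond N3-C1 has to form and the bond C5-N3 has to break in `C[C:1]1=[N:9][C@@H:5](N)[NH:3]O1>>C[C@:1]1(/[N:9]=[CH:5]/N)O[NH:3]1`. In this step, as in every member of its class, a carbon-nitrogen bond forms, a carbon-nitrogen bond breaks, a carbon-nitrogen single bond becomes a double bond and a carbon-nitrogen double bond becomes a single bond; the members are steps that start from one molecule, all from a public data set and recomputed here. The class takes in which changing bonds share an atom and leaves out all else in a structure; in size the members go up to 10 non-hydrogen atoms.

What are you looking at? The reactant is a five-membered ring of C1, N9, C5, N3 and an oxygen that links N3 back to C1. C1 bears a methyl group and is double-bonded to N9. C5 is a stereocentre with a hydrogen and an amino group, and N3 bears a hydrogen. What happens to the other two bonds that change? C1-N9 drops to a single bond, and C5-N9 rises to a double bond. And what do the reacting atoms do at the saddle point? C1, N9, C5 and N3 form a ring of four atoms there. What is new in the product? You now have a three-membered ring of C1, N3 and the oxygen. C1 is the stereocentre now, bearing the methyl group and N9 beside its two ring neighbours. The open chain on C1 runs through N9 to C5, which keeps its hydrogen and its amino group.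

Counted from the minimum at the reactant end of the path: electronic energies, gas phase, geometries from B3LYP-D3(BJ)/def2-SVP throughout. At B3LYP-D3(BJ)/def2-SVP this step's barrier is 58.7 kcal/mol, at ωB97M-V/def2-TZVP 61.9 kcal/mol: a move by +3.2 kcal/mol. The class's own record, 116 steps computed alike: a median move of -1.3 kcal/mol, eight of ten from -3.4 kcal/mol to +0.4 kcal/mol: this step lies over the upper end of that span. The class's median move, -1.3 kcal/mol, is smaller than the allowance, so it is the allowance that counts; take the barrier at B3LYP-D3(BJ)/def2-SVP of a next step computed alike and add the median of its class; the barrier at ωB97M-V/def2-TZVP should lie within 2.1 kcal/mol of that: it held in eight of ten or more of these steps. With nothing added this step's barriers at B3LYP-D3(BJ)/def2-SVP and at ωB97M-V/def2-TZVP lie 3.2 kcal/mol apart; the sum with the median, 57.4 kcal/mol, is 4.5 kcal/mol off, outside the allowance; for this one step adding the median widens the miss. This step is one of the 116 steps counted.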